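What happens between these two molecules, and how high is the barrier of the step?

Read the groups at the reacting atoms straight off the drawing: `C[c:5]1[cH:2][cH:8]c(=O)o[cH:9]1.CC(C)(C)[C:1]#[CH:4]>>CC(C)(C)[C:1]1=[CH:4][C@H:9]2OC(=O)[C@@H:8]1[CH:2]=[C:5]2C`. As drawn, from left to right, this step is a Diels-Alder reaction of a 2-pyrone with an alkyne.

Take the pyrone `C[c:5]1[cH:2][cH:8]c(=O)o[cH:9]1`, a six-membered ring that holds one oxygen atom and a carbonyl carbon bonded to that oxygen. C8 carries a hydrogen and stands next to the carbonyl carbon. C9 carries a hydrogen and is bonded to the ring oxygen; its carbon neighbour is C5, which bears the methyl group. C2, with one hydrogen, links C5 to C8. The alkyne `[CH:4]#[C:1]C(C)(C)C` is terminal: C4 carries a hydrogen, and C1 carries the tert-butyl group. Two bonds form, C8-C1 and C9-C4, and the two alkyne carbons come to bridge C8 and C9 across the ring. C8-C2 and C5-C9 are drawn double in the pyrone, and each drops to a single bond. C2-C5 rises to a double bond. C1-C4, triple in the alkyne, is a double bond in the bicyclic product `CC1=C[C@H]2C(=O)O[C@@H]1C=C2C(C)(C)C`.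

Barriers are told in electronic energy, at B3LYP-D3(BJ)/def2-SVP; no structure was relaxed in a solvent model: each such model acts on the gas-phase geometries as they are; as its zero a barrier has the separated molecules. The barrier of this step is 18.5 kcal/mol in the gas phase, 19.4 kcal/mol in a conductor-like polarizable continuum model of acetonitrile; that makes a shift of +0.9 kcal/mol. With 389 steps of this class counted, the barrier shifts by a median of +1.3 kcal/mol, in eight of ten steps by +0.4 kcal/mol to +2.2 kcal/mol; this step, itself counted, lies within that span. If a further step of this class is in question, the barrier in the conductor-like model of acetonitrile is estimated as the one in the gas phase plus 1.3 kcal/mol, the margin being 0.9 kcal/mol, the span's greatest distance from the median; the margin is on the shift alone, not on how true the continuum model is; at 0.9 kcal/mol the margin is over half of the median's 1.3 kcal/mol: the rule says which way the barrier shifts rather than how far. This step's barrier by the rule is 18.5 kcal/mol plus 1.3 kcal/mol, which is 19.8 kcal/mol; computed in the conductor-like model of acetonitrile, the barrier is 19.4 kcal/mol, and that leaves 0.4 kcal/mol, inside the margin; without the 1.3 kcal/mol of the rule the gap is 0.9 kcal/mol.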